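A: How high is the barrier for this step?

B: Start with the drawing, which has the aryl iodide, a para-iodophenyl methylpyrazolopyrimidine, beside the copper complex, and the copper product on the far side: `Cc1cc2nccc(-c3cc[c:4]([I:3])cc3)n2n1.[Cu:2]<-1([N:1]2C(=O)CCC2)<-[n]2ccccc2-c2cccc[n]12>>[Cu:2]<-1([c:4]2ccc(-c3n4c(ncc3)cc(C)n4)cc2)([N:1]2CCCC2=O)([I:3])<-[n]2ccccc2-c2cccc[n]12`. The benzene ring holds I3 at C4 and carries the fused heteroaryl group at the para carbon. Both energies and geometries rest on a neural network potential named OrbMol v2. All three points were computed with paired spins, as a singlet.

A: What sits on the metal?

B: At the start Cu2 carries bipyridine and a deprotonated pyrrolidinone. An arrow in the drawing is a bond whose two electrons come from the ligand. The ring around N1 is a lactam, with its carbonyl carbon bonded to N1.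

A: And the aryl iodide?

B: At the start the two drawn molecules make up a single complex. The aryl halide is not yet bound to Cu2 at the start, and its approach is part of the climb.

A: What happens to it next?

B: What happens here is the cleavage of an aryl-halogen bond at a neutral copper complex, an oxidative addition. As drawn, Cu2-C4 and Cu2-I3 form while C4-I3 breaks. In the end structure the bipyridine and N1 stay on Cu2, now beside C4 and I3.

A: What did the forecast say?

B: The forecaster was given the structures, the type of step, the method and a remark on the start, but no number. The forecaster judged the copper centre fairly electron-rich, because the bipyridine gave neutral nitrogen donors and the anionic N1 pushed density onto the metal. That donor made Cu2 able to attack the carbon-iodine bond, yet the filled shell of the metal and the cost of leaving it pointed to a substantial barrier and an uphill step. With no ortho groups C4 lay open, and the electron-poor fused group at the para position seemed to trim the barrier a little by helping the donation from the metal. The saddle point was pictured as a triangle of Cu2, C4 and I3, coming late because the step ran uphill, with C4-I3 strongly stretched and Cu2-C4 almost formed. The forecaster took the start as a bound minimum with only weak contact between the partners, and saw nothing around the polarised saddle point to help it. The end was placed uphill of the start, the new bonds to Cu2 paying for most of the lost carbon-iodine bond.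

A: And the calculation?

B: OrbMol v2 imitates ωB97M-V/def2-TZVPD, and a small network taught at this level on like steps corrected the electronic energies.

A: Then give me the height.

B: The zero is the starting minimum, with gas-phase electronic energy. This step carries a barrier that comes to 30.7 kcal/mol. Only one starting conformer and arrangement of the partners was followed. The second minimum sits 25.4 kcal/mol above the first. The path also gives 5.3 kcal/mol for the reverse step.

A: How did the forecast do on the energies?

B: On the barrier the forecaster said 24.0 kcal/mol, which is 6.7 kcal/mol too low. On end minus start the forecaster said 9.0 kcal/mol, which is 16.4 kcal/mol too low.

A: And on the geometry?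

B: At the saddle point Cu2-I3 is 2.53 Å, at the end 2.49 Å. The angle C4-Cu2-I3 is 63° in the transition structure and 86° at the end. The angle N1-Cu2-C4 goes from 91° at the transition state to 84° at the end. Cu2-N1 goes from 1.97 Å in the transition state to 1.90 Å at the end. C4-I3 moves from 2.09 Å through 2.44 Å in the transition state to 3.04 Å. For C4-I3 in the transition structure the forecast came to 2.40 Å, 0.04 Å too short. Cu2-C4 goes from 2.05 Å at the transition state to 1.90 Å at the end. The forecast of 2.00 Å for Cu2-C4 at the saddle was 0.05 Å too short. At the end of this step one nitrogen of the chelating ligand is held only loosely by copper.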